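Look first at what sits on the reacting atoms in `c1cc([C@H:8]2O[CH2:6][CH:1]=[CH:9]2)ccn1>>c1cc(-[c:8]2o[cH:6][cH:1][cH:9]2)ccn1.[H][H]`. On the left you have a ring of five atoms, one oxygen and four carbons, with one carbon-carbon double bond in it. Which groups do you find there? C8 stands next to the ring oxygen and carries the pyridine ring, attached through the carbon opposite the pyridine nitrogen, and it also carries one hydrogen, H8. C6 stands on the other side of that oxygen. It carries no such ring, only two hydrogens, and one of them is H6. What closes the ring? C9 and C1 do, joined by the double bond as drawn, with C9 bonded to C8 and C1 bonded to C6. So H8 and H6 stand on the two carbons that flank the oxygen, and each of those carbons is also bonded to one end of the double bond.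

Now turn to the right-hand side. The ring has become `[cH:1]1[cH:6]o[c:8](-c2ccncc2)[cH:9]1`, a furan with the pyridine ring on a carbon next to oxygen, and beside it stands dihydrogen, `[H][H]`. What has to happen to get there? H8-C8 breaks and C6-H6 breaks. H8-H6 forms, so the two hydrogens depart as one molecule. And the double bond of the ring? C9-C1 drops to a single bond, and C8-C9 and C1-C6 each rise to a double bond. Count the double bonds in the ring of five atoms: one on the left, two on the right. C8 ends with no hydrogen and C6 with one. The oxygen keeps both of its bonds to carbon, and the pyridine ring is drawn the same on both sides. All of these changes belong to the same step, and the path from `C1=C[C@@H](c2ccncc2)OC1` has one saddle point. How high is it?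

Energies are electronic, at B3LYP-D3(BJ)/def2-SVP; the barrier is counted from the minimum at the reactant end of the path; each number in a solvent rests on single points at the gas-phase geometries and is set against the gas phase; 0.5 kcal/mol or less counts as about the same. In the calculation the step has a barrier of 48.5 kcal/mol in the gas phase. In the conductor-like model acetonitrile raises the barrier by 0.6 kcal/mol and toluene raises it by 0.4 kcal/mol: the second counts as about the same as in the gas phase. In SMD acetonitrile raises the barrier by 0.7 kcal/mol and toluene raises it by 0.5 kcal/mol: the second counts as about the same as in the gas phase. For each solvent the two continuum models, the conductor-like one and SMD, give barriers within 0.5 kcal/mol of each other. Charges are IAO charges. The named atoms are the ring carbons C1, C8, C6 and C9 with H6 and H8, and at them H8-C8 and C6-H6 break, H8-H6 forms, C8-C9 and C1-C6 rise to double bonds and C9-C1 drops to a single bond. At the transition state the named atoms bear 0.17 e less charge, signs aside, than at the reactant end of the path. Take 100 steps computed alike whose named atoms bear over 0.10 e less charge, signs aside, at the transition state: acetonitrile in the conductor-like model lowers the barrier in 30 of them, leaves it about the same in 35 and raises it in 35; this step is among the 35 with the higher barrier; in SMD acetonitrile raises this step's barrier.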